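How far off was a forecast for this step, made from the structures alone?

Let us take it slowly. The forecaster saw the drawn structures and the bonds that change, but it saw no number from the calculation. Here is the step as it saw it: `c1c(cncc1-c1oc([CH:4]=[CH2:1])nn1)OC[C@@H]1C[C@H]2C[C@H]2N1.[N:9](C)([CH2:7])C>>C[N:9](C)[CH2:7][CH2:1][CH:4]c1nnc(o1)-c1cc(cnc1)OC[C@@H]1C[C@@H]2[C@@H](C2)N1`. In kind, the step is an attack of a carbon radical at the unsubstituted end of a vinyl arene.

Read the labels with care. C1 is the methylene end of the vinyl group, and C4 is the vinyl carbon joined to a ring. C7 is the radical carbon, bonded to N9, which carries two methyl groups. The bond that forms is C1-C7.

The forecaster reasoned that the nitrogen lone pair beside C7 would make the radical strongly nucleophilic. It argued that the oxadiazole and the pyridyl substituent would withdraw electrons. It reasoned that the alkene should therefore have a low-lying acceptor orbital, with its largest coefficient at C1. It expected favourable charge transfer from the radical to the alkene in the transition state. It also expected the new radical at C4 to be stabilised by delocalisation into the ring. The forecaster concluded that the transition state should be early, with a long forming bond.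

For the barrier, the forecaster expected a small intrinsic electronic contribution. It reasoned that dispersion and attraction to the polar ring system would bind the two partners to each other. It expected some of that binding to be given up at the saddle point, and that this would add to the barrier. It also expected a modest entropy loss, and it thought the tightening of soft modes would add a little free energy.

Now for what the calculation gives. Gas-phase free energy (low modes treated after Grimme, 298 K, 1 atm) is meant, counted from the complex of the two partners. OrbMol v2 (a neural network potential) yielded structures and energies.

The optimised structures give C1-C4 at 1.33 Å in the path's first minimum and N9-C7 measuring 1.37 Å at the path's start. The forming bond appears with C1-C7 of length 2.40 Å at the saddle point. The guess of 2.38 Å for C1-C7 proved 0.02 Å too short. Alongside it stand C1-C4 measuring 1.35 Å at the saddle point and N9-C7 measuring 1.37 Å at the saddle. Next comes C1-C7 measuring 1.55 Å at the path's product end, with C1-C4 of length 1.48 Å at the product end of the path and N9-C7 measuring 1.45 Å in the path's last minimum.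

Now the energies. For the whole step the computation gives a reaction energy of -16.5 kcal/mol, between the path's two minima. The transition state carries a barrier of 7.5 kcal/mol. The blind guess of 6.0 kcal/mol for the barrier was 1.5 kcal/mol too low. The start is one located arrangement of the partners, in one conformer, which need not be the lowest. The potential imitates ωB97M-V in def2-TZVPD.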